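The bonds to make in `CC(=O)[C:2]#[N+:9][S-:3].CC/[CH:5]=[N:8]/C>>CC[C@@H:5]1[C:2](C(C)=O)=[N:9][S:3][N:8]1C` are C2-C5 and S3-N8. No bond breaks outright. C2-N9 drops to a double bond, and C5-N8 drops to a single bond. In `CC(=O)[C:2]#[N+:9][S-:3]`, S3 carries the negative formal charge and N9 the positive one, while the product `CC[C@@H:5]1[C:2](C(C)=O)=[N:9][S:3][N:8]1C` carries no formal charge. The acetyl group stays on C2, the ethyl group stays on C5, and the methyl group stays on N8. The step drawn here, read from left to right, is a 1,3-dipolar cycloaddition of a nitrile sulfide to an imine. This way round is one of two ways in which these two partners could add; calculation alone does not settle which way such partners take in an experiment.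

A computed barrier is of use to me only once I know what it stands on. So what do I take as the barrier for this step? From which starting point is it counted, at which level, and in which medium? For the energies in this account, the setting, unless another is named: electronic energy, ωB97M-V/def2-TZVP//B3LYP-D3(BJ)/def2-SVP, the gas phase, with a barrier measured from the separated molecules.

On that footing, the calculation finds a barrier that comes to 13.3 kcal/mol in electronic energy above the separated molecules at ωB97M-V/def2-TZVP//B3LYP-D3(BJ)/def2-SVP in the gas phase. The two partners can also meet and form a complex, and that minimum gives a second place to start counting. From the complex, the same saddle point stands at a barrier that comes to 16.2 kcal/mol in electronic energy above the complex of the two partners at ωB97M-V/def2-TZVP//B3LYP-D3(BJ)/def2-SVP in the gas phase. The same question goes to the level that produced the geometries. Counted from the complex of the two partners the barrier in electronic energy at B3LYP-D3(BJ)/def2-SVP in the gas phase is 5.1 kcal/mol higher than counted from the separated molecules. The depth of the complex is no sharp number here: in a double-zeta basis close partners borrow each other's basis functions, and that lowers both the complex and the transition state by a few kcal/mol against the separated molecules.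

Now for the level of theory, with the structures left alone. In the calculation, one set of structures, the saddle point and the minima on both sides as optimised at B3LYP-D3(BJ)/def2-SVP, gives a barrier in electronic energy above the separated molecules in the gas phase of 7.9 kcal/mol at B3LYP-D3(BJ)/def2-SVP, 16.8 kcal/mol at B3LYP/6-31G(d), 7.8 kcal/mol at B3LYP-D3(BJ)/6-31G(d), 13.8 kcal/mol at ωB97X-D/6-311+G(d,p) and 13.3 kcal/mol at ωB97M-V/def2-TZVP. Each alternative can also be read against the level of the geometries. Taking them in turn, from B3LYP-D3(BJ)/def2-SVP to B3LYP/6-31G(d)//B3LYP-D3(BJ)/def2-SVP the barrier, counted from the separated molecules, rises by 8.9 kcal/mol; both barriers are in electronic energy in the gas phase. Next in line, from B3LYP-D3(BJ)/def2-SVP to B3LYP-D3(BJ)/6-31G(d)//B3LYP-D3(BJ)/def2-SVP the barrier, counted from the separated molecules, moves by 0.1 kcal/mol: the two values count as about the same; both barriers are in electronic energy in the gas phase. Then, from B3LYP-D3(BJ)/def2-SVP to ωB97X-D/6-311+G(d,p)//B3LYP-D3(BJ)/def2-SVP the barrier, counted from the separated molecules, rises by 5.9 kcal/mol; both barriers are in electronic energy in the gas phase.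

The solvent models come last. The barrier, counted from the separated molecules, rises by 2.0 kcal/mol on the way from the gas phase into a conductor-like polarizable continuum model of acetonitrile, at B3LYP-D3(BJ)/def2-SVP, in electronic energy. With a different model, the barrier, counted from the separated molecules, rises by 2.8 kcal/mol on the way from the gas phase into the SMD (solvation model based on density) continuum model of acetonitrile, at B3LYP-D3(BJ)/def2-SVP, in electronic energy. Changing the solvent within that model, the barrier, counted from the separated molecules, rises by 2.4 kcal/mol on the way from the gas phase into the SMD (solvation model based on density) continuum model of toluene, at B3LYP-D3(BJ)/def2-SVP, in electronic energy.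

Where does the step lead? The product `CC[C@@H]1C(C(C)=O)=NSN1C` holds a five-membered ring. The step shows a reaction energy of -28.9 kcal/mol in electronic energy between the minima at the two ends of the path at B3LYP-D3(BJ)/def2-SVP in the gas phase. It also shows a reaction energy of -41.4 kcal/mol in electronic energy between the minima at the two ends of the path at ωB97M-V/def2-TZVP//B3LYP-D3(BJ)/def2-SVP in the gas phase.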